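`O=[N+]([O-])c1ccc([C@@H:4]2[CH2:8][C:1](C(F)(F)F)=[N:6]2)cc1`

Groups first. The trifluoromethyl group sits on C1, which is double-bonded to N6. A para-nitrophenyl ring sits on C4, which also carries one hydrogen, and C8 is a methylene joined to both C1 and C4. The step as drawn: `O=[N+]([O-])c1ccc([C@@H:4]2[CH2:8][C:1](C(F)(F)F)=[N:6]2)cc1>>O=[N+]([O-])c1ccc(/[CH:4]=[N:6]\[C:1](C(F)(F)F)=[CH2:8])cc1`. The reactant is a four-membered ring. The step drawn here, read from left to right, is a four-electron ring opening of a 1-azetine.

Reading the two ends against each other: C8-C4 breaks. C8-C1 rises to a double bond, and N6-C4 rises to a double bond as well. C1-N6 drops to a single bond. The product is an open chain with a methylene end, and the aryl ring and the trifluoromethyl group are still on their original carbons.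

Things to check. How far has C8-C4 stretched at the transition state? Where do the other three bonds stand at that point? Where between the two ends does the saddle point lie? How high is the climb, and where does the step end?

For the bonding numbers, the bond orders are of Wiberg's kind, in the IAO basis and the charges are IAO charges, at B3LYP-D3(BJ)/def2-SVP. The breaking bond starts out with a C8-C4 distance of 1.57 Å at the reactant end of the path, and the optimised saddle point has a C8-C4 distance of 2.15 Å at the transition state. The calculation there has C8-C4 with a bond order of 0.52, and C8-C4 stands at 48% of its change in bond order. Around the ring I note C8-C1 with a bond order of 1.30, N6-C4 with a bond order of 1.29 and C1-N6 with a bond order of 1.58. The transition state is central, and along the path the bonds change in one stage.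

Now the cost. For all energies here, energies are given in free energy (low modes after Grimme, 1 atm) at ωB97M-V/def2-TZVP//B3LYP-D3(BJ)/def2-SVP in the gas phase, unless something else is named, and a barrier is counted from the minimum at the reactant end of the path. The climb comes out as a barrier in free energy (low modes after Grimme, 1 atm) above the minimum at the reactant end of the path at ωB97M-V/def2-TZVP//B3LYP-D3(BJ)/def2-SVP in the gas phase that comes to 37.6 kcal/mol. The step closes with a reaction energy in free energy (low modes after Grimme, 1 atm) between the minima at the two ends of the path at ωB97M-V/def2-TZVP//B3LYP-D3(BJ)/def2-SVP in the gas phase that comes to -2.9 kcal/mol.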